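What bonds change when this lactone comes apart, and how high is the barrier of the step?

Let us take it from the drawing: `C/C(OC(C)C)=[C:5]1/[CH2:4][C:2](=O)[O:1]1>>CC(OC(C)C)=[C:5]=[CH2:4].O=[C:2]=[O:1]`.

The step drawn here, read from left to right, is a loss of carbon dioxide from a 4-alkylidene beta-lactone to an allene.

Start with the groups at the reacting atoms. The reactant has a four-membered ring of O1, C2, C4 and C5. C2 is a carbonyl carbon: it carries a doubly bonded oxygen outside the ring and is bonded to O1 and to C4. C4 is a methylene group with two hydrogens. C5 carries a double bond outside the ring, to a carbon that bears a methyl group and an isopropoxy group.

Now the bonds. C4-C2 breaks, and O1-C5 breaks in the same step. C4-C5, drawn single in the lactone, rises to a double bond, which gives the allene: C5 is its central carbon, C4 its methylene end, and the carbon with the methyl and isopropoxy groups its other end. C2-O1, drawn single in the lactone, rises to a double bond, and these two atoms, with the carbonyl oxygen, make up carbon dioxide.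

A solvent model enters by single points alone, on the geometries optimised in the gas phase; the zero of every barrier is the reactant at its lowest located minimum; the barriers told here are electronic energies, all at B3LYP-D3(BJ)/def2-SVP.

For this step the calculation gives a barrier of 46.2 kcal/mol in the gas phase and of 45.1 kcal/mol in a conductor-like polarizable continuum model of acetonitrile: a change of -1.1 kcal/mol.

Taking the 60 counted steps of the class together, eight of ten shifts lie from -3.6 kcal/mol to -0.5 kcal/mol, around a median of -2.1 kcal/mol; this step is one of the counted; it lies within that span.

For a further step that belongs to this class, take 2.1 kcal/mol off its barrier in the gas phase to estimate the one in the conductor-like model of acetonitrile, in most cases within 1.6 kcal/mol, the farthest that the span runs from its median; the margin tells how well the one medium's barrier can stand in for the other's, nothing on the continuum model's accuracy; at 1.6 kcal/mol the margin is over half of the median's 2.1 kcal/mol: the rule says which way the barrier shifts rather than how far.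

On the present step 46.2 kcal/mol less 2.1 kcal/mol comes out at 44.1 kcal/mol, beside 45.1 kcal/mol computed in the conductor-like model of acetonitrile; the two lie 1.0 kcal/mol apart, inside the margin; had nothing been taken off, 1.1 kcal/mol would lie between the two.

How often such an estimate holds was counted on some computed cases of the class; for further cases it may hold less often.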